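Two molecules stand at the start of both paths: the azide `CS(=O)(=O)[N:4]=[N+:3]=[N-:1]` and the alkene `C/[CH:9]=[CH:8]\CO`. What differs between the paths is which nitrogen end meets which alkene carbon. In the azide, N4 carries the methanesulfonyl group, N3 is the middle nitrogen and N1 is the terminal one. In the alkene, C9 carries the methyl group, C8 carries the hydroxymethyl group, and the two substituents are drawn cis across the double bond. Each alkene carbon also carries one hydrogen, and neither molecule loses an atom on the way to either product.

Path 2 is drawn as `CS(=O)(=O)[N:4]=[N+:3]=[N-:1].C/[CH:9]=[CH:8]\CO>>CS(=O)(=O)[N:4]1[N:3]=[N:1][C@@H:9](C)[C@H:8]1CO`. Here N4-C8 forms and N1-C9 forms. Path 1 is drawn as `CS(=O)(=O)[N:4]=[N+:3]=[N-:1].C/[CH:9]=[CH:8]\CO>>CS(=O)(=O)[N:4]1[N:3]=[N:1][C@H:8](CO)[C@@H:9]1C`. Here N4-C9 forms and N1-C8 forms. Each product holds a five-membered ring built from N4, N3, N1, C8 and C9, and the two products are regioisomers. In the product of path 2, the sulfonylated nitrogen N4 is bonded to the carbon bearing the hydroxymethyl group; in the product of path 1, N4 is bonded to the carbon bearing the methyl group. The remaining changes as drawn are shared: N4-N3 drops to a single bond and C8-C9 drops to a single bond.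

Three things are open. How do the lengths of the two forming bonds compare on each path? How high is the barrier on each path, and how large is the gap between them? And once the two saddle points stand side by side, in what do they differ?

Take path 2 first. Its reacting atoms form a ring of five atoms. N4-C8 at the transition state of path 2, 2.18 Å, and N1-C9, 2.18 Å, are about the same. The reacting atoms of path 1 also form a ring of five atoms, now with N4 bonding to C9 and N1 bonding to C8. N4-C9 at the transition state of path 1, 2.26 Å, is longer than N1-C8, 2.14 Å.

The height of each saddle point comes next. The setting, unless another is named: electronic energy, ωB97M-V/def2-TZVP//B3LYP-D3(BJ)/def2-SVP, the gas phase, with a barrier measured from the separated molecules. From path 2 to path 1 the barrier in electronic energy above the separated molecules at ωB97M-V/def2-TZVP//B3LYP-D3(BJ)/def2-SVP in the gas phase goes up by 1.1 kcal/mol, from 14.9 kcal/mol to 16.0 kcal/mol. On these barriers, path 2 is favoured over path 1, of the paths computed.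

What sets the two saddle points apart? Charges and position along the path are the quantities to look at here. In what comes next, by bond order is meant the Wiberg bond order in the IAO basis, by charge the IAO charge, at B3LYP-D3(BJ)/def2-SVP. How far along the path do the two saddle points lie? The transition state is early in both paths. The azide side comes next, at its two bonding nitrogens, where the two paths are about the same in the charge on N4 and the charge on N1, all at the transition state. The alkene side is where the pairing of ends differs, and each carbon can be read on its own. Path 2 shows -0.10 e on C8 at the transition state of path 2 and -0.13 e on C9. Path 1 shows -0.07 e on C9 at the transition state of path 1 and -0.15 e on C8.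

The two regioisomeric products can also be set beside each other. For these, the reaction energy in electronic energy between the separate, relaxed molecules of the two sides at ωB97M-V/def2-TZVP//B3LYP-D3(BJ)/def2-SVP in the gas phase on path 2, -38.1 kcal/mol, is lower than that on path 1, -34.6 kcal/mol.

One comparison of barriers remains, for the reader to set beside the gap given above: the barrier in electronic energy above the separated molecules at B3LYP-D3(BJ)/def2-SVP in the gas phase on path 2, 6.0 kcal/mol, is lower than that on path 1, 8.8 kcal/mol.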